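`[C@@H:7]1([NH:1]CC[CH2:6]1)[C:5](=[O:4])[NH:3][c:2]1sc2CN(CC)CCc2c1C(N)=O`

The part that moves is the amide link C5-N3. The carbonyl carbon C5 carries O4 and is bonded through C7 to a saturated five-membered ring that holds N1, while N3 bears H3 and the thiophene carbon C2. The molecule is `[C@@H:7]1([NH:1]CC[CH2:6]1)[C:5](=[O:4])[NH:3][c:2]1sc2CN(CC)CCc2c1C(N)=O`. No bond forms or breaks: this is a rotation around the carbon-nitrogen bond in an N-aryl amide. The thiophene is fused to a six-membered ring with an ethyl group on its nitrogen, and the ring carbon beside C2 carries a carboxamide group, while the ring sulfur is bonded to C2. Both energies and geometries were produced by OrbMol v2 (a neural network potential).

The forecast, made from the drawing alone, read the start as an ordinary and well-stabilised amide, with C2 on the side of O4 and H3 opposite it. O4 was placed beside the ring sulfur in a favourable contact that held the system flat, and H3 was pictured pointing at the neighbouring carboxamide oxygen in a strong hydrogen bond, with N1 also within its reach. In the end form the forecaster saw that contact lost and C7 with its saturated ring crowding the sulfur side, which made some twisting likely. The hydrogen bond from H3 was thought able to survive largely intact, as C2-N3 was not the moving bond, and the end was judged moderately uphill, more than in a simple anilide. The barrier was traced to breaking the amide resonance, which donation from nitrogen into the electron-poor thiophene was thought to weaken, bringing the barrier below that of an alkyl amide. The stabilised start and the strain on the hydrogen bond as nitrogen pyramidalised at the transition state were taken to push it back up. At the saddle point the forecaster pictured a pyramidal nitrogen and a C5-N3 link that had become essentially a single bond.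

The potential approximates ωB97M-V with def2-TZVPD. The calculation follows the carbonyl group and N3 through the start, the saddle point and the end. C2 and H3 trade places: C2 is on the side of O4 at the start, H3 at the end. The torsion angle O4-C5-N3-H3 moves from about 180° at the start to 108° at the transition state and to about 15° at the end. At the start the torsion O4-C5-N3-C2 is about 0°, at the saddle point -113°, at the end about 175°. At the saddle point C2 and H3 straddle the carbonyl plane and lean away from O4. C5-N3 is 1.44 Å in the transition state, against 1.36 Å at the start and 1.38 Å at the end. The forecast of 1.43 Å for the axis at the transition state proved 0.01 Å too short. C5-O4 goes from 1.22 Å through 1.20 Å at the transition state to 1.21 Å. At the start the sum of the three bond angles at N3 is 360°, at the transition state about 350°, at the end 358°. Only one of the two paths over the top was computed. H3 sits on N3, whereas N1 belongs to the saturated ring and is bonded to C7. At the start the contact H3···N1 is 2.2 Å, at the transition state 2.8 Å, at the end 3.8 Å. C2-N3 turns as well on the way. A turn about C5-C7 comes with the motion. C6 is the other ring atom bonded to C7. At the start the torsion N3-C5-C7-C6 is about 110°, at the saddle point -173°, at the end about 180°. Counting starts at the starting minimum, in gas-phase electronic energy, where nothing else is named. The turn costs a 21.2 kcal/mol barrier in electronic energy, or a free energy barrier of 20.8 kcal/mol at 298 K (low modes treated after Grimme). The path was traced from a single starting conformer. For the barrier in electronic energy the forecast was 18.0 kcal/mol, 3.2 kcal/mol too low. The end minimum sits behind a return barrier of 10.8 kcal/mol in electronic energy. The second minimum sits 10.4 kcal/mol above the first in electronic energy. In free energy at 298 K, the end minus the start is 10.3 kcal/mol. For end minus start in electronic energy the guess stood at 5.5 kcal/mol, 4.9 kcal/mol too low.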